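`[H]/N=C(C#C)/C=[CH:8]\[C:6](=O)[NH2:5]`

Two bonds have to break, N5-H5 and C6-C8, and one has to be made, C8-H5. The reactant `[H]/N=C(C#C)/C=[CH:8]\[C:6](=O)[NH2:5]` carries a primary amide group on the alkene carbon C8: the carbonyl carbon C6 is bonded to C8, to its oxygen and to N5, and N5 bears H5. On the far side of the alkene stand an imine carbon and its ethynyl group, and none of their bonds is among those that change. In the step H5 passes from N5 to C8 while C6 is cut off from C8. The amide fragment then leaves as `O=[C:6]=[NH:5]`, in which C6-N5 rises to a double bond, and the remaining carbon chain becomes `[H]/N=C(\C#C)C=[CH2:8]`, with a methylene end at C8.

The atoms that take part are H5, N5, C6 and C8. N5 is bonded to C6 and C6 to C8, so the hydrogen on N5 reaches C8 across two bonds, and at the saddle point the reacting atoms form a ring of four atoms. The saddle point and the minima on both sides of it were optimised at B3LYP-D3(BJ)/def2-SVP in the gas phase; each of the other levels enters as a single point on those structures.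

How high is the barrier of this transfer of hydrogen with loss of the amide carbon? What does each of the other levels give for it, and by how much does that number differ from the one at the geometry's own level? For what comes next, energies are given in electronic energy at B3LYP-D3(BJ)/def2-SVP in the gas phase, unless something else is named, and a barrier is counted from the minimum at the reactant end of the path.

For the climb to the four-membered saddle point, with the saddle point and the minima on both sides kept as optimised at B3LYP-D3(BJ)/def2-SVP, the barrier in electronic energy above the minimum at the reactant end of the path in the gas phase comes to 73.0 kcal/mol at B3LYP-D3(BJ)/def2-SVP, 72.6 kcal/mol at B3LYP/def2-SVP, 79.4 kcal/mol at M06-2X/def2-TZVP and 78.8 kcal/mol at ωB97M-V/def2-TZVP.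

The reaction energies come next. The geometry's own level yields a reaction energy in electronic energy between the minima at the two ends of the path at B3LYP-D3(BJ)/def2-SVP in the gas phase that comes to 9.2 kcal/mol. With the dispersion term left out, the calculation finds a reaction energy in electronic energy between the minima at the two ends of the path at B3LYP/def2-SVP//B3LYP-D3(BJ)/def2-SVP in the gas phase that comes to 8.1 kcal/mol. The next single point has a reaction energy in electronic energy between the minima at the two ends of the path at M06-2X/def2-TZVP//B3LYP-D3(BJ)/def2-SVP in the gas phase that comes to 7.7 kcal/mol. The remaining one has a reaction energy in electronic energy between the minima at the two ends of the path at ωB97M-V/def2-TZVP//B3LYP-D3(BJ)/def2-SVP in the gas phase that comes to 8.4 kcal/mol.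

Now the shifts of the barrier, in the same order of levels. As for the dispersion term, at B3LYP-D3(BJ)/def2-SVP, in electronic energy, the D3(BJ) dispersion term moves the barrier, counted from the minimum at the reactant end of the path, by 0.4 kcal/mol, which counts as about the same. For the second of the other levels, going from B3LYP-D3(BJ)/def2-SVP to M06-2X/def2-TZVP//B3LYP-D3(BJ)/def2-SVP, in electronic energy in the gas phase, raises the barrier, counted from the minimum at the reactant end of the path, by 6.4 kcal/mol. For the third, going from B3LYP-D3(BJ)/def2-SVP to ωB97M-V/def2-TZVP//B3LYP-D3(BJ)/def2-SVP, in electronic energy in the gas phase, raises the barrier, counted from the minimum at the reactant end of the path, by 5.8 kcal/mol.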